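Begin with the ring of atoms in which the bonds change, and take the reaction as drawn: `CC(C)[N:1]=[N+:2]=[N-:4].C[C:9]([N+](=O)[O-])=[CH2:7]>>CC(C)[N:1]1[N:2]=[N:4][C@@:9](C)([N+](=O)[O-])[CH2:7]1`. Which atoms make up that ring? At the saddle point the reacting atoms form a ring of five: walk around it and you pass N1, N2, N4, C9 and C7, then return to N1. How many atoms does each partner bring? The azide brings three and the alkene brings two.

Now read the left side of the arrow. The azide carries an isopropyl group on N1, and its three nitrogens stand in a chain, N1 to N2 to N4, with a formal positive charge drawn on N2 and a formal negative charge on N4. The alkene has a methylene end at C7, and C9 bears a methyl group and a nitro group.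

What must happen to get you to the right side? Two bonds form: N1-C7 and N4-C9. You can read off which end goes where: the nitrogen holding the isopropyl group joins the methylene carbon, and the terminal nitrogen N4 joins the carbon holding the nitro group. N1-N2 drops to a single bond, and C7-C9 drops to a single bond. And N2-N4? It is drawn as a double bond on both sides of the arrow.

Now look at the product, a triazoline. N1 holds three single bonds, to the isopropyl carbon, to N2 and to C7. The formal charges on N2 and N4 are gone from the drawing. C9 now holds four different groups, the methyl group, the nitro group, N4 and C7, and the drawing gives that centre one fixed configuration. You will find the nitro, methyl and isopropyl groups themselves unchanged across the arrow.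

So how high is the barrier to this ring closure?

Energies are electronic, at B3LYP-D3(BJ)/def2-SVP; the barrier is counted from the complex of the two partners; each number in a solvent rests on single points at the gas-phase geometries and is set against the gas phase; 0.5 kcal/mol or less counts as about the same. For the step as drawn, the calculation gives a barrier of 17.4 kcal/mol in the gas phase. With the conductor-like model, acetonitrile lowers the barrier by 1.2 kcal/mol; toluene lowers it by 0.6 kcal/mol. With SMD, acetonitrile lowers the barrier by 1.9 kcal/mol; toluene lowers it by 1.4 kcal/mol. Between the conductor-like model and SMD the barrier differs most for toluene: by 0.8 kcal/mol, SMD's being the lower. The charges are IAO charges. The labelled atoms are the azide nitrogens N1, N2 and N4 and the alkene carbons C7 and C9; at them N1-C7 and N4-C9 form, N1-N2 and C7-C9 drop to single bonds, and N2-N4 is the bond drawn double on both sides. The labelled atoms bear 0.40 e less charge, whatever its sign, at the transition state than at the reactant end of the path. Take 100 steps computed alike whose labelled atoms bear over 0.10 e less charge, signs aside, at the transition state: acetonitrile in the conductor-like model lowers the barrier in 31 of them, leaves it about the same in 36 and raises it in 33; this step is among the 31 with the lower barrier; in SMD acetonitrile lowers this step's barrier.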